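`C[Si](C)(C)[C:6](=[O:9])[CH:7]=[C:5]=[O:2].C[C:3](C(F)(F)F)=[O:1]>>C[Si](C)(C)[C:6]1=[CH:7][C:5](=[O:2])[O:1][C@@:3](C)(C(F)(F)F)[O:9]1`

`Clc1ccc([C:6]([CH:7]=[C:5]=[O:2])=[O:9])cc1.C[C:3](C(F)(F)F)=[O:1]>>C[C@@:3]1(C(F)(F)F)[O:9][C:6](c2ccc(Cl)cc2)=[CH:7][C:5](=[O:2])[O:1]1`

The two reactions shown share their class: either one, taken from left to right as drawn, is a [4+2] cycloaddition of an alpha-oxoketene with a carbonyl compound to a 1,3-dioxin-4-one.

The single change between the two structures is the group on C6: a silicon atom bearing three methyl groups in the trimethylsilyl member, a benzene ring bearing chlorine in the 4-chlorophenyl member. On the left-hand side of each member stand two molecules. One is an alpha-oxoketene, in which C6 carries that group and the carbonyl oxygen O9 and is joined through C7 to the ketene carbon C5, which ends in O2. The other is a ketone with the carbonyl carbon C3 and the carbonyl oxygen O1, and with a methyl and a trifluoromethyl group on C3. On the right-hand side of each member stands one molecule with a six-membered ring. Its ring atoms, in sequence, are O1, C3, O9, C6, C7 and C5. Two bonds are new there: O9-C3 and C5-O1. O9-C6 drops to a single bond, C7-C5 drops to a single bond, and C3-O1 drops to a single bond. C6-C7 rises to a double bond. The group stands on C6 on both sides of each member, so it sits on an atom whose bonds change. In the trimethylsilyl member silicon is the atom attached to C6; in the 4-chlorophenyl member a ring carbon is attached to C6, with chlorine further off, on the ring carbon opposite it. C6 is next to O9, one end of the new bond to C3, and next to C7, which links it to C5, one end of the new bond to O1.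

The four reaction energies are electronic energies, computed at B3LYP-D3(BJ)/def2-SVP; lower means more negative or less positive, and a lower member is named only where the two differ by more than 1.0 kcal/mol; right-hand side less left-hand side, taken between the separate, relaxed molecules of the two sides: that is either member's reaction energy; structures are not part of the comparison: reactants and products are the gas-phase ones in both media.

The reaction energies in the gas phase are -37.3 kcal/mol (the trimethylsilyl member) and -33.3 kcal/mol (the 4-chlorophenyl member); the difference comes to 4.0 kcal/mol, and the lower value belongs to the trimethylsilyl member.

For the reaction energy in a conductor-like polarizable continuum model of acetonitrile the calculation returns -34.9 kcal/mol for the trimethylsilyl member and -30.9 kcal/mol for the 4-chlorophenyl member: the trimethylsilyl member is lower in reaction energy by 4.0 kcal/mol.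

The difference, the 4-chlorophenyl member's reaction energy less the trimethylsilyl member's, is itself a reaction energy: that of a formal exchange, the 4-chlorophenyl member's reaction run forwards and the trimethylsilyl member's run backwards.

Putting the conductor-like model of acetonitrile in place of the gas phase shifts the trimethylsilyl member's reaction energy by +2.4 kcal/mol and the 4-chlorophenyl member's by +2.4 kcal/mol; the difference is +4.0 kcal/mol both times: unchanged to the tenth.

The count for this class covers 824 pairs built from 468 reactions: a pair's difference changes by a median of 0.5 kcal/mol, against 1.7 kcal/mol for a reaction energy alone, both as sizes; in eight pairs out of ten the change is 1.1 kcal/mol or less; 551 pairs can be ranked in the gas phase, and in the conductor-like model of acetonitrile the ranking is unchanged in 502, reversed in 1 and lost, as too close, in 48; that count includes this pair.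

On a further pair from this class, no correction is applied: the difference in the gas phase is taken over in the conductor-like model of acetonitrile, and eight times out of ten that misses by 1.1 kcal/mol or less; of the 551 ranked pairs the ranking survives in 502; single reaction energies are shifted at least twice as much, 1.7 kcal/mol against 0.5 kcal/mol in the median; the 1.1 kcal/mol reflects how the differences scatter, not how accurate the continuum model is.

In this pair the difference is the same to the tenth at both settings, within the rule's 1.1 kcal/mol; in the gas phase as in the conductor-like model of acetonitrile, the lower reaction energy belongs to the trimethylsilyl member.

How often such an estimate holds was counted on some computed cases of the class; for further cases it may hold less often.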